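`Clc1ccc(/[CH:4]=[CH:6]/[CH2:7][N:8]=[N+:2]=[N-:3])cc1>>Clc1ccc([C@@H:4]([N:3]=[N+:2]=[N-:8])[CH:6]=[CH2:7])cc1`

`CC(C)(C)/[CH:4]=[CH:6]/[CH2:7][N:8]=[N+:2]=[N-:3]>>CC(C)(C)[C@@H:4]([CH:6]=[CH2:7])[N:3]=[N+:2]=[N-:8]`

The two reactions shown share their class: either one, taken from left to right as drawn, is a [3,3]-sigmatropic shift of an allylic azide (Winstein rearrangement).

One group separates the two reactions: the 4-chlorophenyl member has a 4-chlorophenyl group on C4, and the tert-butyl member has a tert-butyl group on that carbon. On the left-hand side of each reaction stands an open-chain allylic azide: the azide chain N3, N2, N8 is tied through N8 to the methylene carbon C7, C7 is joined to C6, and C6 is double-bonded to C4. On the right-hand side stands its isomer: the azide chain is tied through N3 to C4, and C6 and C7 make a terminal vinyl group on C4. N3, the free nitrogen end on the left-hand side, carries carbon on the right-hand side, and N8 is now the free end. In both reactions the N3-C4 bond forms and the N8-C7 bond breaks. The C6-C4 bond drops to a single bond, and the C7-C6 bond rises to a double bond. The changed group sits directly on C4 on both sides, and C4 is an atom whose bonds change. On the left-hand side, C4 and C6 lie between the group and C7, the carbon that carries N8. On the right-hand side, the group and N3 share C4.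

The four numbers rest on the structures optimised at B3LYP-D3(BJ)/def2-SVP; a reaction energy is, for both members, the difference between the reactant and the product, each at its lowest located minimum, left-hand side subtracted from right-hand side; reaction energies are ranked with their signs, the more negative being the lower, and not ranked at 1.0 kcal/mol or less apart; the four reaction energies are electronic energies, computed for the gas phase.

Taken at B3LYP-D3(BJ)/def2-SVP, the reaction energy is 4.5 kcal/mol in the 4-chlorophenyl member's case and 0.1 kcal/mol in the tert-butyl member's; the tert-butyl member's reaction energy is the lower of the two, by 4.4 kcal/mol.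

The 4-chlorophenyl member's reaction energy at B3LYP-D3(BJ)/def2-TZVP amounts to 4.6 kcal/mol, the tert-butyl member's to 0.7 kcal/mol: a difference of 3.9 kcal/mol, and the tert-butyl member lies lower.

The tert-butyl member's reaction energy less the 4-chlorophenyl member's equals the energy of an exchange on paper, in which the tert-butyl member's reaction runs forwards and the 4-chlorophenyl member's backwards.

The step from B3LYP-D3(BJ)/def2-SVP to B3LYP-D3(BJ)/def2-TZVP changes the reaction energy of the 4-chlorophenyl member by +0.1 kcal/mol and that of the tert-butyl member by +0.6 kcal/mol; the difference between the two changes by 0.5 kcal/mol, from -4.4 kcal/mol to -3.9 kcal/mol.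

The count for this class covers 106 pairs built from 82 reactions: the median sizes are 0.3 kcal/mol for the shift of a reaction energy and 0.4 kcal/mol for the change of a difference; in eight pairs out of ten the change stays at 0.9 kcal/mol or less; a lower member can be named at B3LYP-D3(BJ)/def2-SVP in 82 pairs: at B3LYP-D3(BJ)/def2-TZVP the same member is lower in 80, the other in none, and the call is too close in 2; this pair is part of that count.

For a pair of the class that was not counted, take the difference as it stands at B3LYP-D3(BJ)/def2-SVP and use that value at B3LYP-D3(BJ)/def2-TZVP: eight pairs out of ten stay within 0.9 kcal/mol; the lower member stays the lower in 80 of 82 pairs that can be ranked; single reaction energies are shifted no more than differences in this class: 0.3 kcal/mol against 0.4 kcal/mol in the median; the 0.9 kcal/mol reflects how the differences scatter, not how accurate either level is.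

Held against that rule, this pair's difference changes by 0.5 kcal/mol, within the rule's 0.9 kcal/mol; the tert-butyl member stays the lower member, at B3LYP-D3(BJ)/def2-SVP and at B3LYP-D3(BJ)/def2-TZVP.

How often such an estimate holds was counted on some computed cases of the class; for further cases it may hold less often.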